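Which bonds have to be made and which broken in `O=c1o[cH:2][cH:6][cH:3][c:7]1Cl.FC(F)[C:4]#[CH:5]>>O=C1O[C@H:2]2[CH:6]=[CH:3][C@:7]1(Cl)[C:4](C(F)F)=[CH:5]2`?

As drawn, from left to right, this step is a Diels-Alder reaction of a 2-pyrone with an alkyne.

Two bonds form, C7-C4 and C2-C5, and no pair of atoms bonded on the left comes apart on the right.

What are the two molecules on the left? One is a pyrone, a six-membered ring of five carbons and one oxygen, with a carbonyl group on a carbon next to that oxygen. The other is a terminal alkyne, with C4 and C5 as its two triply bonded carbons.

What sits at the atoms that meet? C7 carries the chlorine and C4 the difluoromethyl group, and these two substituted carbons are the pair joined by C7-C4. C2, the ring carbon bonded to the ring oxygen, and C5 each carry one hydrogen, and they are the pair joined by C2-C5.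

Which drawn bond orders change? In the pyrone as drawn, C6-C2 and C7-C3 are double bonds, and each drops to a single bond. C3-C6 rises to a double bond. C4-C5, a triple bond in the alkyne, is a double bond on the product side.

What is the product? It is one bicyclic molecule with C2 and C7 as bridgeheads, joined by three bridges of two atoms each. C6 and C3 make one bridge, C5 and C4 another, and the ring oxygen with the carbonyl carbon the third.

Each reaction energy is the difference between the separate, relaxed molecules of the two sides: what the product side has, less what the reactant side has; a single level serves throughout, B3LYP-D3(BJ)/def2-SVP in the gas phase, for geometries and harmonic frequencies too; the class is one in which two molecules become one. The electronic reaction energy of this step, -40.1 kcal/mol, becomes -36.2 kcal/mol with zero-point energy: the correction amounts to +3.9 kcal/mol. Every vibration keeps some energy even at absolute zero, its zero-point energy; one molecule made from two has more vibrations than the two had together. Across all classes, over 22,029 computed steps in which two molecules become one (none larger than 28 non-hydrogen atoms), the corrections centre on a median of +4.5 kcal/mol, with four in five between +3.4 kcal/mol and +5.6 kcal/mol; for a step whose class is not counted, that gives: electronic reaction energy plus 4.5 kcal/mol, margin 1.1 kcal/mol. That margin comes from the classes counted, most of them cycloadditions, and holds less often outside them. Set apart as this class, 389 counted steps show a median correction of +4.1 kcal/mol, with +3.7 kcal/mol to +4.6 kcal/mol for four in five; this step's own correction lies inside that range. With the class known, add 4.1 kcal/mol to a further step's electronic reaction energy to get the one with zero-point energy, with a margin of 0.5 kcal/mol (how far that range reaches from its median); what the margin covers is the correction's spread, not the error of a reaction energy. On this step, by the count of molecules alone, -40.1 kcal/mol plus 4.5 kcal/mol gives -35.6 kcal/mol, 0.6 kcal/mol from the computed -36.2 kcal/mol: inside the count's margin of 1.1 kcal/mol. Worked with the class's median, -40.1 kcal/mol plus 4.1 kcal/mol comes to -36.0 kcal/mol, 0.2 kcal/mol from the computed -36.2 kcal/mol, inside the class's margin of 0.5 kcal/mol; of the two the class's rule lands nearer.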